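The reaction is `[SH-:4].Cc1ccc([CH2:6][Br:8])cc1>>Cc1ccc([CH2:6][SH:4])cc1.[Br-:8]`. In `Cc1ccc([CH2:6][Br:8])cc1` the carbon C6 is a methylene group: it carries two hydrogen atoms, the bromine Br8 and a benzene ring. That ring bears a methyl group at the position opposite to C6. The other reactant, `[SH-:4]`, is an anion made of the sulfur S4 and one hydrogen atom, and the formal negative charge sits on S4. On the product side S4 is bonded to C6 and still holds its hydrogen, as drawn in `Cc1ccc([CH2:6][SH:4])cc1`, while Br8 has left as the anion `[Br-:8]`. The formal charge has therefore passed from sulfur to bromine. Two bonds change in this step: S4-C6 forms and C6-Br8 breaks. The ring, its methyl group and the two hydrogen atoms on C6 are drawn alike on both sides.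

What remains open cannot be read off the drawing. How high does the saddle point of this exchange at C6 lie? From which starting point is that height counted, and in which kind of energy? Does the answer stay the same when the same structures are evaluated with another functional or another basis set? A convention is needed ahead of any value: energies are given in electronic energy at ωB97M-V/def2-TZVP//B3LYP-D3(BJ)/ma-def2-SVP (with p functions on hydrogen) in a conductor-like polarizable continuum model of acetonitrile, unless something else is named, and a barrier is counted from the complex of the two partners; the geometries were optimised in that medium too. Under this convention the exchange at C6 has a barrier of 11.4 kcal/mol in electronic energy above the complex of the two partners at ωB97M-V/def2-TZVP//B3LYP-D3(BJ)/ma-def2-SVP (with p functions on hydrogen) in a conductor-like polarizable continuum model of acetonitrile. This is one value among several for one and the same saddle point. With the structures kept fixed and only the method of the energy evaluation exchanged, on the geometries optimised at B3LYP-D3(BJ)/ma-def2-SVP (with p functions on hydrogen), the saddle point's and those of the minima on both sides, the barrier in electronic energy above the complex of the two partners in a conductor-like polarizable continuum model of acetonitrile comes to 6.3 kcal/mol at B3LYP-D3(BJ)/ma-def2-SVP (with p functions on hydrogen), 5.2 kcal/mol at B3LYP-D3(BJ)/def2-TZVP, 10.5 kcal/mol at M06-2X/def2-TZVP, 8.4 kcal/mol at PBE0-D3(BJ)/def2-TZVP and 11.4 kcal/mol at ωB97M-V/def2-TZVP.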